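What happens at the reacting atoms when these two molecules meet, and which groups sit on those atoms?

Let us begin with the drawing: `C/[N:6]=[N+:2](\C)[N-:3]C(=O)CC#N.CS[C:5]#[CH:8]>>CS[C:5]1=[CH:8][N:6](C)[N:2](C)[N:3]1C(=O)CC#N`.

As drawn, from left to right, this step is a 1,3-dipolar cycloaddition of an azimine to an alkyne.

The first molecule is a chain of three nitrogens. N6 at one end carries a methyl group and is double-bonded to N2, the centre of the chain, which carries a second methyl group and the formal positive charge. N3 at the other end holds the formal negative charge and bears an acyl group: its carbonyl carbon is joined to a methylene carbon, and that carbon carries a cyano group. The second molecule is a terminal alkyne: C5 carries a sulfur with a methyl group on it, and C8 carries one hydrogen. Two bonds form: N6-C8 and N3-C5. N6-N2 drops to a single bond, and the triple bond C8-C5 becomes a double bond. The product has no formal charges on N2 and N3, and it is a five-membered ring of C5, C8, N6, N2 and N3.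

The zero of every barrier is the separated molecules; barriers are told in electronic energy, at B3LYP-D3(BJ)/def2-SVP; a solvent model enters by single points alone, on the geometries optimised in the gas phase. This step's barrier is 3.7 kcal/mol in the gas phase and 7.0 kcal/mol in a conductor-like polarizable continuum model of toluene: a change of +3.3 kcal/mol. Across the 406 steps counted in this class, the same change of medium shifts the barrier by +2.0 kcal/mol in the median, and by +0.8 kcal/mol to +3.3 kcal/mol in eight of ten; this step, itself counted, lies at the upper edge of that span. If a further step of this class is in question, the barrier in the gas phase plus 2.0 kcal/mol serves as the estimate of the one in the conductor-like model of toluene; the margin that goes with the estimate is 1.3 kcal/mol, the span's greatest distance from the median; that margin is on the change of medium alone; more than half of the median shift is margin here (1.3 kcal/mol of 2.0 kcal/mol): the direction carries to a further step, the size much less so. On the present step 3.7 kcal/mol plus 2.0 kcal/mol comes out at 5.7 kcal/mol; computed in the conductor-like model of toluene, the barrier is 7.0 kcal/mol, so that 1.3 kcal/mol lies between the two, inside the margin; had nothing been added, 3.3 kcal/mol would lie between the two.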